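Two molecules go in, and what sits on their reacting atoms can be read straight from the drawing: `[CH3:1][OH:6].c1ccc(/[N:2]=[CH:5]/c2cccnc2)cc1>>[CH2:1]=[O:6].c1ccc([NH:2][CH2:5]c2cccnc2)cc1`. As drawn, from left to right, this step is an uncatalysed transfer of two hydrogens from an alcohol to an imine.

The alcohol is methanol, `[CH3:1][OH:6]`. Its carbon, C1, bears three hydrogens, H1 among them, and a single bond to O6, and O6 bears H6. The imine is `[CH:5](=[N:2]\c1ccccc1)/c1cccnc1`, with a double bond between C5 and N2. N2 bears a phenyl ring, a six-membered carbon ring with no further substituent. C5 bears one hydrogen and a pyridine ring, six-membered with one ring nitrogen. The carbon that links this ring to C5 is separated from the ring nitrogen by a single ring carbon. As drawn, the phenyl ring and the pyridine ring lie on opposite sides of the double bond between C5 and N2.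

Four bonds to hydrogen change, two breaking and two forming. On the carbon side, H1-C1 breaks and H1-C5 forms, which carries H1 from the alcohol carbon to the imine carbon. On the heteroatom side, O6-H6 breaks and H6-N2 forms, which carries H6 from oxygen to nitrogen. The other two changes are in bond order: C1-O6 rises to a double bond, and C5-N2 drops to a single bond. The phenyl ring and the pyridine ring stand unchanged on both sides of the arrow.

The alcohol leaves as formaldehyde, `[CH2:1]=[O:6]`, with two hydrogens on C1 and a double bond to O6. The imine becomes the secondary amine `c1ccc([NH:2][CH2:5]c2cccnc2)cc1`: N2 now bears the former H6, and C5 is a methylene carbon bearing the former H1.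

On geometries from B3LYP-D3(BJ)/def2-SVP throughout: electronic energies in the gas phase, with barriers from the separated molecules. +5.8 kcal/mol: by so much this step's barrier moves from B3LYP-D3(BJ)/def2-SVP, 20.1 kcal/mol, to B3LYP-D3(BJ)/def2-TZVP, 25.9 kcal/mol. That move has a median of +6.1 kcal/mol in its class (31 steps computed alike) and runs from +5.0 kcal/mol to +7.1 kcal/mol in eight of ten: this step lies inside that span. For a next step of this class computed alike: add the class's median to the barrier at B3LYP-D3(BJ)/def2-SVP and allow for 1.1 kcal/mol: so near the sum came to the barrier at B3LYP-D3(BJ)/def2-TZVP in eight of ten or more of these steps. Held against this step: the sum, 26.2 kcal/mol, lies 0.3 kcal/mol from the barrier at B3LYP-D3(BJ)/def2-TZVP, 25.9 kcal/mol: inside the allowance.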